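Which bonds have to be made and broken in `COCC[C:6](C)=[O+:4][BH3-:1]>>COCC[C@@H:6](C)[O:4][BH2:1]`?

H1-C6 has to be made, and B1-H1 has to be broken. The step drawn here, read from left to right, is a hydride shift from boron to carbon in the Lewis adduct of a borane and a carbonyl compound. On the left stands the adduct of borane with a ketone. C6 carries a methyl group and a two-carbon chain ending in a methoxy group, and it is double-bonded to O4. O4 bears a formal positive charge and is joined to B1, which carries three hydrogens, H1 among them, and a formal negative charge. On the right stands an alkoxyborane with no formal charge on O4 or B1, and B1 has two hydrogens. H1 passes from B1 to C6. C6-O4 drops to a single bond. On the product side C6 bears four different groups: the former H1, O4, the methyl group and the chain. The product is drawn with one defined configuration at that centre.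

Electronic energies in the gas phase are used throughout; both levels are run on one set of geometries, from B3LYP-D3(BJ)/def2-SVP; reaction energies are differences between the reactant and the product, each at its lowest located minimum. For this step the calculation gives a reaction energy of -35.4 kcal/mol at M06-2X/def2-TZVP and of -33.4 kcal/mol at ωB97M-V/def2-TZVP, a shift of +2.0 kcal/mol. In this class, with 253 steps counted, the shift has its median at +2.2 kcal/mol; +1.8 kcal/mol to +2.6 kcal/mol holds eight of ten; this step is among those counted and lies inside that span. On a further step of the class, add 2.2 kcal/mol to its reaction energy at M06-2X/def2-TZVP to estimate the one at ωB97M-V/def2-TZVP; the margin is 0.4 kcal/mol (how far the span above reaches from its median); such a margin covers the move from one level to the other and says nothing of the error left at the second. Worked on this step, -35.4 kcal/mol plus 2.2 kcal/mol makes -33.2 kcal/mol; the value computed at ωB97M-V/def2-TZVP is -33.4 kcal/mol; the difference, 0.2 kcal/mol, is inside the margin.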